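`CC(=O)[N-:6][N+:3](C)=[CH2:5].Cl[C:8]#[CH:2]>>CC(=O)[N:6]1[N:3](C)[CH2:5][CH:2]=[C:8]1Cl`

`CC(=O)[N-:6][N+:3](C)=[CH2:5].C[C:8]#[CH:2]>>CC(=O)[N:6]1[N:3](C)[CH2:5][CH:2]=[C:8]1C`

Read from left to right, both reactions drawn here are of one class: each is a 1,3-dipolar cycloaddition of an azomethine imine to an alkyne.

One swap separates the two structures: the chloro member has a chlorine atom on C8 of the alkyne, and the methyl member has a methyl group there. Everything else is shared. The azomethine imine is the same molecule in both, a chain of three atoms, C5, N3 and N6. C5 is a methylene end, N3 carries a methyl group and the formal plus charge, and N6 carries an acetyl group and the formal minus charge. The alkyne is terminal: C2 bears a hydrogen, C8 bears the varied group, and C2-C8 is the triple bond. In both reactions two bonds form, C5-C2 and N6-C8, and no bond breaks. The carbon-nitrogen double bond C5-N3 drops to a single bond, and C2-C8 ends up as a double bond. The varied group stands directly on a reacting atom: C8 is one end of the new N6-C8 bond. Each product is a five-membered ring with two adjacent nitrogens and one carbon-carbon double bond. In the chloro member's product the chlorine stays on C8, next to N6, and in the methyl member's product the methyl group stands there.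

Every barrier below is computed at B3LYP-D3(BJ)/def2-SVP in the gas phase; which barrier is the lower is said only for gaps over 1.0 kcal/mol; the geometries come from B3LYP-D3(BJ)/def2-SVP for both kinds of energy, the harmonic frequencies from the same level; a barrier means, for both members, the height above the separated molecules; the free energies are for 298.15 K, each molecule taken as an ideal gas at 1 atm; the free energy, unlike the electronic energy, counts that two separate molecules give up free motion to reach one saddle point.

The chloro member's barrier stands at 7.9 kcal/mol and the methyl member's at 8.8 kcal/mol in electronic energy; the gap, 0.9 kcal/mol, is too close to call.

The chloro member comes to a barrier of 19.9 kcal/mol in free energy, the methyl member to one of 21.7 kcal/mol; the gap is 1.8 kcal/mol, and the lower barrier is the chloro member's.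

Between electronic energy and free energy the two barriers move by +12.0 kcal/mol (the chloro member) and +12.9 kcal/mol (the methyl member); the gap, the methyl member's barrier less the chloro member's, goes from +0.9 kcal/mol to +1.8 kcal/mol: a move of 0.9 kcal/mol.

Taking the counted pairs of the class together, 150 pairs of 171 reactions, 13.8 kcal/mol is the median size of a barrier's move and 0.6 kcal/mol that of a gap's; eight of ten gaps move by 1.0 kcal/mol or less; where the gap is called in electronic energy, in 104 pairs, the order holds in free energy in 91, turns in none and is too close to call in 13; this pair is among those counted.

Should a further pair of this class come up, the gap in electronic energy carries over to free energy as it is, within 1.0 kcal/mol in eight cases of ten; the barriers themselves move at least twice as far: 13.8 kcal/mol in the median against 0.6 kcal/mol; how true the harmonic treatment is lies outside these numbers.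

Here the gap moves by 0.9 kcal/mol, which is within the allowance of 1.0 kcal/mol; too close to call in electronic energy, the pair's order is called in free energy: the chloro member has the lower barrier.

How often such an estimate holds was counted on some computed cases of the class; for further cases it may hold less often.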